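The forecaster thought at once of an ene-type addition. It reasoned that the methyl hydrogen next to the carbon-nitrogen double bond of `[H]/N=C(/C)O` would be handed to the alkene `C=C(C)C` while nitrogen attacks.

Which bonds change? The labelled reaction is `C[C:3](C)=[CH2:7].[H]/[N:4]=[C:2](\O)[CH3:6]>>C[C:3](C)([NH:4][C:2](O)=[CH2:6])[CH3:7]`. Between the drawn reactants and the drawn product, C3-N4 forms, C7-H6 forms and C6-H6 breaks. In the reactants N4-C2 and C3-C7 are drawn double and C2-C6 single; in the product it is the other way round. The product `C=C(O)NC(C)(C)C` is one molecule.

What shape has the transition state? The reacting atoms C3, N4, C2, C6, H6 and C7 form a ring of six atoms.

How did the forecaster come to a barrier? The forecaster reasoned that the two methyl groups on C3 should make that carbon the positive end of the alkene, so that nitrogen would attach there and C7 would take the hydrogen. It reasoned that handing a hydrogen from one carbon to another should be costly, and that no strong polarisation would help the ring. The forecaster concluded that the barrier would be high.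

What did it think of the geometry? The forecaster pictured the carbon-nitrogen bond as partly made at the saddle point. It expected the hydrogen to sit between C6 and C7. The forecaster judged that the two sides should be close in energy and that the changes in the ring should be synchronous, so it expected a central transition state.

Where do the atoms stand in the calculation? The saddle point has C7-H6 at 1.31 Å and C3-N4 at 2.20 Å and C6-H6 at 1.49 Å at the transition state.

How far has each bond changed? A word on terms: by bond order is meant the Wiberg bond order in the IAO basis, by charge the IAO charge, at B3LYP-D3(BJ)/def2-SVP on the data set's geometries. The two bonds to the hydrogen carry a bond order of 0.53 for C7-H6 at the transition state and a bond order of 0.37 for C6-H6. The bond to nitrogen carries a bond order of 0.34 for C3-N4. As shares of the change, C7-H6 has made 56% of its change in bond order, C6-H6 has made 61% of its change in bond order, and C3-N4 has made 35% of its change in bond order. On the two forming bonds: C7-H6 is further along than C3-N4 at the transition state. The changes in the ring are thus less synchronous than the forecaster expected. Over all three, the three forming and breaking bonds have made 51% of their change in bond order on average at the transition state.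

What of the three bonds in the ring that keep their atoms joined? The calculation gives a bond order of 1.30 for C2-C6, a bond order of 1.54 for N4-C2 and a bond order of 1.35 for C3-C7.

How is the charge spread? The alkene carbons hold 0.14 e on C3 and -0.40 e on C7. The nitrogen holds -0.49 e on N4, and the hydrogen holds 0.17 e on H6.

How high is the barrier? On the convention: what follows is electronic energy at B3LYP-D3/TZVP in the gas phase wherever nothing else is named, with each barrier counted from the separate reactants, each as the data set optimised it on its own. The RGD1 data set reports no path followed from this saddle point at a DFT level; it assigned the saddle point to this reaction with a trained classifier; the energies, at B3LYP-D3/TZVP, are the set's own, and the bond orders and charges are ours, at B3LYP-D3(BJ)/def2-SVP on the set's geometries. The calculation gives a barrier in electronic energy at B3LYP-D3/TZVP in the gas phase (above the separate reactants, each as the data set optimised it on its own) that comes to 41.5 kcal/mol. Between the two sides it gives a -1.8 kcal/mol reaction energy in electronic energy at B3LYP-D3/TZVP in the gas phase (between the molecules of the two sides, each as the data set optimised it on its own). For the way back it gives a reverse barrier of 43.3 kcal/mol in electronic energy at B3LYP-D3/TZVP in the gas phase (above the product as the data set optimised it on its own).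

What became of the forecast? On the barrier: the blind forecast of 40.0 kcal/mol for the barrier in electronic energy at B3LYP-D3/TZVP in the gas phase (above the separate reactants, each as the data set optimised it on its own) was 1.5 kcal/mol too low, which counts as a hit. On the bond to hydrogen: the blind forecast of 1.35 Å for C7-H6 at the transition state was 0.04 Å too long, which counts as a hit. On the bond to nitrogen: the forecast of 2.05 Å for C3-N4 was 0.15 Å too short, which counts as a hit. On the place of the saddle point: the blind forecast that the transition state would be central holds: the saddle point is central.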